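I start from the drawing: `O=C(C)O[C@H]1[C@H](n2[c:7]([Cl:6])nc3cc(Cl)c(Cl)cc32)O[C@@H]([C@@H]1OC(=O)C)CCl.Fc1cc[c:3]([O-:1])cc1>>c1(F)cc[c:3]([O:1][c:7]2nc3cc(Cl)c(cc3n2[C@@H]2O[C@H](CCl)[C@@H]([C@H]2OC(=O)C)OC(=O)C)Cl)cc1.[Cl-:6]`.

The forecaster thought that C7 should be quite electrophilic between its two ring nitrogens. It reasoned that the pyridine-like nitrogen could take up the negative charge as O1 adds. The forecaster expected the two chlorines on the benzo ring to help. It reasoned that the acylated sugar should help as well. The forecaster thought that the para fluorine should have little net effect on the 4-fluorophenoxide. It judged that anion moderately reactive. Chloride should be a good leaving group.

The drawing fixes what changes. C7-O1 forms. C7-Cl6 breaks. The product side holds chloride.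

Next question: the barrier. The forecaster expected the two partners to be strongly bound before reaction. It reasoned that this binding should take away part of the advantage of the bare anion. It expected the binding to be partly given up as the oxygen moves to C7. It expected the sugar next to C7 to add some cost. From these points the forecaster guessed a barrier.

Next question: the lengths at the transition state. The forecaster expected C7-O1 to be well formed but long there. It reasoned that addition should govern the barrier. It reasoned that the ring should pyramidalise before chloride leaves. The forecaster concluded that C7-Cl6 should be stretched only moderately.

I turn to the calculation now.

The drawing shows an attack by an anionic nucleophile on an aromatic carbon that carries a halogen.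

A neural network potential named OrbMol v2 produced both geometries and energies.

For the energies, the scale is gas-phase electronic energy, from the complex of the two partners.

How high is the step? The computation shows a barrier that comes to 7.0 kcal/mol. The blind guess of 15.0 kcal/mol for the barrier lies 8.0 kcal/mol over the calculated value. Only one starting arrangement and conformer of the partners was followed.

The step as a whole carries a reaction energy that comes to -22.8 kcal/mol between the path's two minima, the products staying together as one complex.

I move to the bonds. Charges and Wiberg bond orders were taken from GFN2-xTB. I read C7-O1 with a bond order of 0.43 at the saddle and C7-Cl6 with a bond order of 0.93. On the phenoxide side I note C3-O1 with a bond order of 1.17.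

Now the lengths, the new bond to oxygen come first. The optimised product has a C7-O1 distance of 1.33 Å in the path's last minimum. The saddle point shows C7-O1 at 1.84 Å in the transition state. The guess of 1.89 Å for C7-O1 is 0.05 Å longer than the calculated value.

Now the bond to chlorine. The reactant has C7-Cl6 of length 1.71 Å at the reactant end. Next comes C7-Cl6 at 1.77 Å at the transition state. The guess of 2.02 Å for C7-Cl6 is 0.25 Å longer than the calculated value. The potential was trained to match ωB97M-V with def2-TZVPD. A shift fitted to DFT on related steps lowered the energy of the saddle point by three tenths of a kcal/mol.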